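Which groups sit on the reacting atoms? The drawn step is `C([C@@H:9]1[C@H:5]([C@@H](O)[C@@H](N1)CO)[O:4][C:7](=[O:1])C)CCCc1ccc(cc1)O>>[C:7](=[O:4])(C)[OH:1].[C@H]1(N[C:9](CCCCc2ccc(O)cc2)=[CH:5][C@H]1O)CO`. On the left stands a five-membered ring that holds one nitrogen. C5 carries the acetate oxygen O4, and C7 is the acetate's carbonyl carbon, with O1 as its doubly bonded oxygen. C9, next to C5, carries H9, the ring nitrogen and a four-carbon chain that ends in a hydroxyphenyl group. The other ring neighbour of C5 carries a hydroxyl group.

The drawing shows a loss of acetic acid from an acetate.

Which bonds have to change? O1-H9 forms, while O4-C5 and C9-H9 break. C5-C9 rises to a double bond. C7-O1 turns into a single bond, and C7-O4 becomes a double bond.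

What should one expect from these structures? The forecaster reasoned that O4-C5 would stretch ahead of the proton transfer, leaving cationic character on C5. It expected the hydrogen to be shared between C9 and O1, slightly nearer O1. The forecaster reasoned that a secondary C5 would support the charge and that the five-membered ring would hold the acetate and H9 nearly eclipsed. Conjugation of the new double bond with the nitrogen lone pair should help a little. The neighbouring hydroxyl-bearing carbon and the inductive pull of the nitrogen should work against positive charge on C5. These effects were expected to roughly cancel, with a slight net lowering of the barrier.

How long are the changing bonds at the transition state? The two breaking bonds show an O4-C5 separation of 1.44 Å at the reactant end and a C9-H9 distance of 1.10 Å at the reactant end of the path. Next comes O1-H9 at 1.48 Å and O4-C5 at 2.12 Å and C9-H9 at 1.23 Å at the transition state. The hydrogen lies nearer C9, so the guess that it would be slightly nearer O1 does not hold. On the oxygen-hydrogen distance, the forecast of 1.25 Å for O1-H9 is 0.23 Å shorter than the calculated value. The guess of 2.10 Å for O4-C5 is 0.02 Å shorter than the calculated value. The acid on the right shows an O1-H9 length of 0.99 Å at the path's end.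

And the bonding at that same point? Here GFN2-xTB provided the Wiberg bond orders. The three bonds that form or break show a bond order of 0.24 for O1-H9 in the transition state, a bond order of 0.25 for O4-C5 and a bond order of 0.54 for C9-H9. The remaining three give a bond order of 1.47 for C7-O1, a bond order of 1.43 for C7-O4 and a bond order of 1.29 for C5-C9.

How large is the barrier, and where does the step come out? For the energies, barriers count from the reactant-side minimum, as gas-phase electronic energy. The source of both geometries and energies is a neural network potential named OrbMol v2. The potential imitates ωB97M-V in def2-TZVPD. A small network taught on like steps at the potential's target DFT level adjusted the electronic energies and left the geometries unchanged. The calculation arrives at a 45.2 kcal/mol barrier. The blind guess of 44.0 kcal/mol for the barrier lies 1.2 kcal/mol under the calculated value. For the overall balance of the step, the computation returns a reaction energy of -2.7 kcal/mol from the first minimum to the last, the products staying together as one complex. One starting conformer stands behind the barrier. The electronic energies include no zero-point energy, while a hydrogen moves in this step. A hydrogen bond that is not drawn joins a hydroxyl hydrogen to O4 in the transition structure and at the end. A hydrogen bond that is not drawn joins a hydroxyl hydrogen to O1 at the start.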